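On seeing the structures, the forecaster pictured one four-centre event. The reactant is `C[C@@H](O)[C@](C)(N)C=O`, with labels `C[C@@:1](N)([CH:5]=O)[C@@H:6](C)[OH:9]`. C1 carries an amino group, a methyl group and the formyl carbon C5. Its neighbour C6 carries a methyl group and the hydroxyl oxygen O9. The products are `C/[CH:6]=[C:1](/C)N` and `O=[CH:5][OH:9]`. To get there, C5-O9 forms, C1-C5 breaks and C6-O9 breaks, while C1-C6 rises to a double bond. The reacting atoms C1, C5, O9 and C6 make a ring of four atoms at the transition state.

The forecaster reasoned that a four-centre ring of this kind would be costly to reach. It thought that orbital overlap at the migrating oxygen would be poor. The forecaster argued that the amino group on C1 should ease the loss of the formyl group, and that the methyl groups should help the new alkene. It reasoned that C5 would readily accept the incoming oxygen and that the hydroxyl proton would stay where it is. The forecaster concluded that these helps would soften the cost but that the barrier would stay high. For the geometry, the forecaster expected C1-C5 to be stretched but still present at the saddle point. It expected C5-O9 to be only partly made, since it thought that bond making at the carbonyl carbon would trail the cleavage. The forecaster judged that making and breaking would both stand near the middle of their course and that the overall energy change would be close to nil, so it expected a central transition state.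

What has to be known before anything else? The geometry of the ring at the saddle point. How close has the oxygen come to the formyl carbon? The optimised structure has C5-O9 at 1.56 Å at the transition state, against C5-O9 at 1.34 Å at the product end of the path. On that distance, the blind forecast of 1.95 Å for C5-O9 at the transition state came out 0.39 Å too long.

How much has the bond to the departing formyl group given way? It starts as C1-C5 at 1.53 Å at the reactant end of the path, and the saddle point shows C1-C5 at 1.80 Å at the transition state. The forecast of 2.10 Å for C1-C5 came out 0.30 Å too long.

The third bond of the ring is the one that releases the oxygen from C6. In the calculation it goes from C6-O9 at 1.41 Å at the reactant end of the path to C6-O9 at 2.01 Å at the transition state.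

Lengths alone do not say how much bonding is left. A word on terms: by bond order is meant the Wiberg bond order in the IAO basis, by charge the IAO charge, at B3LYP-D3(BJ)/def2-SVP. Which of the two breaking bonds keeps what? Here the bond order of C6-O9 at the transition state, 0.32, is smaller than that of C1-C5, 0.58. The new bond appears as C5-O9 with a bond order of 0.70 at the transition state, and the ring's fourth edge as C1-C6 with a bond order of 1.18. How much of each change is done? C5-O9 stands at 62% of its change in bond order, and C6-O9 stands at 67% of its change in bond order. For the remaining bond, C1-C5 stands at 38% of its change in bond order. The guess that bond making at the carbonyl carbon would trail the cleavage does not hold for C1-C5, whose breaking lags behind the making of C5-O9. Do the changes come in separate phases? Along the path the bonds change in one stage, and the saddle point has a synchronicity of 0.84 at the transition state. On average the three forming and breaking bonds stand at 56% of their change in bond order at the transition state. As to where the saddle point lies on the path, the blind forecast that the transition state would be central holds: the transition state is central.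

What does the passage cost? The convention has to be fixed before any energy is named: unless something else is named, an energy here is an electronic energy at ωB97M-V/def2-TZVP on geometries from B3LYP-D3(BJ)/def2-SVP in the gas phase, and a barrier is counted from the minimum at the reactant end of the path. Between the two ends the calculation finds a reaction energy of -0.6 kcal/mol in electronic energy between the minima at the two ends of the path at ωB97M-V/def2-TZVP//B3LYP-D3(BJ)/def2-SVP in the gas phase. How much does the height depend on the functional? One alternative yields a 56.2 kcal/mol barrier in electronic energy above the minimum at the reactant end of the path at B3LYP-D3(BJ)/def2-SVP in the gas phase. Another yields a 61.7 kcal/mol barrier in electronic energy above the minimum at the reactant end of the path at M06-2X/def2-TZVP//B3LYP-D3(BJ)/def2-SVP in the gas phase. The reference treatment comes to a 59.4 kcal/mol barrier in electronic energy above the minimum at the reactant end of the path at ωB97M-V/def2-TZVP//B3LYP-D3(BJ)/def2-SVP in the gas phase. For this height, the blind forecast of 50.0 kcal/mol for the barrier in electronic energy above the minimum at the reactant end of the path at ωB97M-V/def2-TZVP//B3LYP-D3(BJ)/def2-SVP in the gas phase came out 9.4 kcal/mol too low.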